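Start with the ring in `CC(C)[C:5]1=[CH:2][C:4](=[O:3])[C:6](=[O:8])[O:7]1`. It has five members: C5, C2, C4, C6 and O7. C5 carries the isopropyl group and is double-bonded to C2, and C2 carries the one hydrogen on the ring. C4 and C6 are neighbouring carbonyl carbons, with O3 on C4 and O8 on C6. O7 is the ring oxygen, bridging C6 and C5. Note what C6 looks like: it has three neighbours, C4, O7 and O8, and two of those are ring bonds.

Now the step as drawn: `CC(C)[C:5]1=[CH:2][C:4](=[O:3])[C:6](=[O:8])[O:7]1>>CC(C)[C:5]([CH:2]=[C:4]=[O:3])=[O:7].[C-:6]#[O+:8]`. One molecule gives two. C6 leaves with O8 as carbon monoxide, and what remains is the open chain `CC(C)[C:5](=[O:7])[CH:2]=[C:4]=[O:3]`. For C6 to get out, both of its ring bonds have to go: O7-C6 breaks and C6-C4 breaks. No new bond forms between atoms that were apart. Everything else is a rearrangement of bonds already there. At one end of the opened ring, O7 is left bonded to C5 alone, and O7-C5 rises to a double bond. That turns C5 into a carbonyl carbon holding the isopropyl group, and C2-C5 drops to a single bond. At the other end, C4 is left bonded to C2 and O3. C4-C2 rises to a double bond, and C4 ends double-bonded to both C2 and O3, a ketene unit. C6-O8 rises to a triple bond in the departing carbon monoxide. No bond of the isopropyl group or of the hydrogen on C2 changes. Mental check for later: the product chain reads isopropyl, carbonyl at C5, C2 with its hydrogen, then the ketene carbon C4 and O3.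

Each number in a solvent rests on single points at the gas-phase geometries, in electronic energy at B3LYP-D3(BJ)/def2-SVP, and is set against the gas phase; the barrier is counted from the minimum at the reactant end of the path; up to 0.5 kcal/mol counts as about the same. The calculation gives this step a barrier of 28.4 kcal/mol in the gas phase. For acetonitrile, the conductor-like model raises the barrier by 3.2 kcal/mol; SMD raises it by 4.4 kcal/mol. For toluene, the conductor-like model raises the barrier by 1.7 kcal/mol; SMD raises it by 2.8 kcal/mol. In the conductor-like model the barrier comes out 1.5 kcal/mol higher in acetonitrile than in toluene. Charges are IAO charges. The labelled atoms are the ring atoms C5, C2, C4, C6 and O7 plus the carbonyl oxygens O3 and O8; at them O7-C6 and C6-C4 break, O7-C5 and C4-C2 rise to double bonds, C6-O8 rises to a triple bond and C2-C5 drops to a single bond. The labelled atoms bear about as much charge, whatever its sign, at the transition state as at the reactant end of the path. Take 100 steps computed alike whose labelled atoms bear about as much charge, signs aside, at the transition state: acetonitrile in the conductor-like model lowers the barrier in 48 of them, leaves it about the same in 35 and raises it in 17; this step is among the 17 with the higher barrier; in SMD acetonitrile raises this step's barrier.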